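Let us put the starting material on the board, `F/[CH:5]=[CH:6]\[CH:8]=[CH:2]/[CH:7]=[CH2:4]`, and beside it the product, `F[C@@H:5]1[CH2:4][CH:7]=[CH:2][CH:8]=[CH:6]1`. We read off what sits where. The chain has six carbons with three double bonds as drawn. At one end stands C5, which carries the fluorine and one hydrogen. At the other end stands C4, an unsubstituted methylene end. Between them run C6, C8, C2 and C7, each with one hydrogen and nothing else. The fluorine is thus the only substituent on the whole skeleton, and it sits directly on one of the two atoms that must meet.

In the product the chain has become a six-membered ring. C4-C5 forms, and it is the only new bond. The rest is a shift of the double bonds as drawn. C4-C7 drops to a single bond, C2-C8 drops to a single bond, and C6-C5 drops to a single bond. In turn C7-C2 rises to a double bond, and C8-C6 rises to a double bond. C5 ends up with four different neighbours, so it is a stereocentre in the ring.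

What do we want to know? How high is the barrier? Where on the path does the transition state lie? How does the distance between the two chain ends go along with the energy as we walk from one end of the path to the other?

We need our conventions on the board, and they apply to everything that comes next: the level is B3LYP-D3(BJ)/def2-SVP in the gas phase and the energies are given in electronic energy, unless something else is named; a barrier is counted from the minimum at the reactant end of the path. Also, by bond order is meant the Wiberg bond order in the IAO basis, by charge the IAO charge.

Now we walk. We begin at the reactant end and look at the two termini, C4 and the fluorine-bearing C5. In the calculation, 1% into the stretch of the path in which the bonds change, the electronic energy at B3LYP-D3(BJ)/def2-SVP in the gas phase stands at 11.3 kcal/mol above the minimum at the reactant end of the path; C4-C5 is 2.66 Å long (bond order 0.07).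

Next we ask for the top of the path and keep our eyes on the same pair of atoms. On its position, the transition state lies at 42% of the stretch of the path in which the bonds change. At that place, 42% into the stretch of the path in which the bonds change, the electronic energy at B3LYP-D3(BJ)/def2-SVP in the gas phase stands at 22.2 kcal/mol above the minimum at the reactant end of the path; C4-C5 is 2.26 Å long (bond order 0.40). As a verdict on the saddle point, judged by how far the bond changes have come, the transition state is early. For the new bond itself, C4-C5 reaches half of its change at 49% of the stretch of the path in which the bonds change. On the overall form of the profile, the path has a single stage.

Then the height. The path's own level yields a barrier in electronic energy above the minimum at the reactant end of the path at B3LYP-D3(BJ)/def2-SVP in the gas phase that comes to 22.2 kcal/mol. With the second functional on the same geometries we obtain a barrier in electronic energy above the minimum at the reactant end of the path at ωB97M-V/def2-TZVP//B3LYP-D3(BJ)/def2-SVP in the gas phase that comes to 24.9 kcal/mol.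

What remains is the product end, where we look once again at C4 and C5, now as ring neighbours. Here the computed path shows that 96% into the stretch of the path in which the bonds change, the electronic energy at B3LYP-D3(BJ)/def2-SVP in the gas phase stands at 9.2 kcal/mol below the minimum at the reactant end of the path; C4-C5 is 1.71 Å long (bond order 0.94).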